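`C=[CH:4][NH:3][CH2:1][NH:7]C=O`

A vinyl group sits on N3 through C4, a formyl group sits on N7, and a methylene carbon, C1, links the two nitrogens: `C=[CH:4][NH:3][CH2:1][NH:7]C=O>>[NH:3]=[CH2:1].C=[CH:4][NH:7]C=O`. The bonds that change in this step: a carbon-nitrogen bond forms, two carbon-nitrogen bonds break and a carbon-nitrogen single bond becomes a double bond; the members of its class, steps that start from one molecule, drawn from a public data set and recomputed here, share this pattern. The class takes in which changing bonds share an atom and leaves out all else in a structure; in size the members go up to 10 non-hydrogen atoms. The reactant `C=[CH:4][NH:3][CH2:1][NH:7]C=O` is an open chain of seven non-hydrogen atoms, drawn neutral, with no ring anywhere in it. Each of the two nitrogens carries one hydrogen, C1 carries two and C4 carries one. Next to C4 stands the terminal methylene carbon of the vinyl group, joined to it by a carbon-carbon double bond. Next to N7 stands the formyl carbon, which holds the carbonyl oxygen and one hydrogen. The step takes one molecule to two. N3-C4 breaks and N7-C4 forms, which hands the vinyl group from one nitrogen to the other. In the same step C1-N7 breaks, and C1-N3 rises to a double bond. At the saddle point the reacting atoms C1, N3, C4 and N7 form a ring of four atoms. New in the products are methanimine `[CH2:1]=[NH:3]`, whose C1 keeps its two hydrogens and is doubly bonded to N3, and the formamide `C=[CH:4][NH:7]C=O`, whose N7 now bears the vinyl group through C4. The two barriers told here count from the minimum at the reactant end of the path; in this class one molecule passes through the saddle point; all at B3LYP-D3(BJ)/def2-SVP, geometries and harmonic frequencies too, as an ideal gas at 298.15 K and 1 atm. A free energy of activation holds more than the electronic barrier: the changes in zero-point energy and thermal enthalpy, and the entropy change times minus the temperature. This step's barrier goes from 94.9 kcal/mol in electronic energy to 93.6 kcal/mol in free energy: by -1.3 kcal/mol. 156 steps counted for the class: a median correction of -1.9 kcal/mol, four in five between -3.6 kcal/mol and -0.6 kcal/mol; this step's correction lies inside that range. On a further step of the class take 1.9 kcal/mol off the electronic barrier and keep a margin of 1.7 kcal/mol: that held in at least four of five counted steps. Checked on this step itself: 93.0 kcal/mol from the rule, 93.6 kcal/mol from the calculation, a distance of 0.6 kcal/mol, inside the margin.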